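Drawn step: `C[C:5](=[CH2:6])[C:8](F)=[CH2:2].Fc1cccc([CH:9]=[O:4])c1>>C[C:5]1=[C:8](F)[CH2:2][C@@H:9](c2cccc(F)c2)[O:4][CH2:6]1`. On the diene side, C5 carries a methyl group and C8 carries the fluorine, while C2 and C6 are the two methylene ends. On the aldehyde, C9 carries the fluorinated aryl ring and a hydrogen, and O4 is the carbonyl oxygen. C2-C9 and C6-O4 are the new bonds, so a ring of six atoms closes through C5, C8, C2, C9, O4 and C6. C9-O4, C2-C8 and C5-C6 each drop to a single bond, and C8-C5 rises to a double bond. The step drawn here, read from left to right, is a hetero-Diels-Alder reaction of a diene with a heterodienophile.

At the transition state the reacting atoms form a ring of six atoms, and the shape is endo. How high is the barrier of this step? Which kind of energy does that number carry, and from which starting point is it counted?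

Convention for these notes: unless something else is named, an energy here is an electronic energy at ωB97M-V/def2-TZVP on geometries from B3LYP-D3(BJ)/def2-SVP in the gas phase and a barrier is counted from the separated molecules. The calculation gives a 23.9 kcal/mol barrier at ωB97M-V/def2-TZVP//B3LYP-D3(BJ)/def2-SVP in the gas phase, in electronic energy, above the separated molecules.

Now the same saddle point, one kind of energy at a time. Zero-point energy is the vibrational energy that a molecule keeps even in its lowest vibrational state. With that term included, the step carries a 25.3 kcal/mol barrier at ωB97M-V/def2-TZVP//B3LYP-D3(BJ)/def2-SVP in the gas phase, in electronic energy with zero-point energy, above the separated molecules. Enthalpy comes next, and here the step has a 24.8 kcal/mol barrier at ωB97M-V/def2-TZVP//B3LYP-D3(BJ)/def2-SVP in the gas phase, in enthalpy, above the separated molecules. The harmonic free energy brings a 38.4 kcal/mol barrier at ωB97M-V/def2-TZVP//B3LYP-D3(BJ)/def2-SVP in the gas phase, in free energy (harmonic, 1 atm), above the separated molecules. The treatment of the low modes is the next thing to vary, and it brings a 39.4 kcal/mol barrier at ωB97M-V/def2-TZVP//B3LYP-D3(BJ)/def2-SVP in the gas phase, in free energy (low modes after Grimme, 1 atm), above the separated molecules. What about the standard state? For the harmonic treatment the climb comes out as a 36.5 kcal/mol barrier at ωB97M-V/def2-TZVP//B3LYP-D3(BJ)/def2-SVP in the gas phase, in free energy (harmonic, 1 M), above the separated molecules. With the low modes after Grimme it comes out as a 37.6 kcal/mol barrier at ωB97M-V/def2-TZVP//B3LYP-D3(BJ)/def2-SVP in the gas phase, in free energy (low modes after Grimme, 1 M), above the separated molecules.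

Every number up to here starts from the separated molecules. The two partners also form a complex at the reactant end of the path, and that minimum is a second starting point. Counted from it, the step has a 27.5 kcal/mol barrier at ωB97M-V/def2-TZVP//B3LYP-D3(BJ)/def2-SVP in the gas phase, in electronic energy, above the complex of the two partners. The free energy on this zero is a 30.6 kcal/mol barrier at ωB97M-V/def2-TZVP//B3LYP-D3(BJ)/def2-SVP in the gas phase, in free energy (harmonic, 1 M), above the complex of the two partners.

How far apart do the two zeros lie? Counted from the complex of the two partners the barrier in electronic energy at B3LYP-D3(BJ)/def2-SVP in the gas phase is 5.8 kcal/mol higher than counted from the separated molecules. Keep basis-set superposition in mind: with a double-zeta basis, partners that sit close use each other's basis functions, so the complex and the saddle point both come out a few kcal/mol too low relative to the separated molecules.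

Where does the step lead? The path ends with a -20.6 kcal/mol reaction energy at ωB97M-V/def2-TZVP//B3LYP-D3(BJ)/def2-SVP in the gas phase, in electronic energy, between the minima at the two ends of the path. The geometry level has a -17.2 kcal/mol reaction energy at B3LYP-D3(BJ)/def2-SVP in the gas phase, in electronic energy, between the minima at the two ends of the path.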